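In the alkene `C/[CH:8]=[CH:2]\OC(F)(F)F`, a methyl group sits on C8 and a trifluoromethoxy group on C2, and the two groups stand cis across the C8-C2 double bond. The three-atom partner `[CH:6]#[N+:5][NH-:9]` bears one hydrogen on each terminus, C6 and N9, and the central atom N5 carries the formal positive charge, with the formal negative charge on N9. Each alkene carbon can bond to either terminus, and this gives a fork. The reaction drawn for the path with the trifluoromethoxy-bearing carbon at nitrogen is `[CH:6]#[N+:5][NH-:9].C/[CH:8]=[CH:2]\OC(F)(F)F>>C[C@@H:8]1[CH:6]=[N:5][NH:9][C@@H:2]1OC(F)(F)F`. Here C6-C8 forms and N9-C2 forms, and the product `C[C@@H:8]1[CH:6]=[N:5][NH:9][C@@H:2]1OC(F)(F)F` has C2 bonded to N9. The rival path, with the trifluoromethoxy-bearing carbon at carbon, pairs the ends the other way: C6-C2 forms and N9-C8 forms, giving `C[C@@H:8]1[NH:9][N:5]=[CH:6][C@@H:2]1OC(F)(F)F`, in which C8 is bonded to N9 and still carries the methyl group. On each path C8-C2 drops to a single bond, and the drawn product is a ring of five atoms with C6 doubly bonded to N5. Each path makes one carbon-carbon bond and one nitrogen-carbon bond, and the reacting atoms of each transition state form a ring of five atoms.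

From the structures one would expect C6 to be the electrophilic end of the three-atom partner and N9 the nucleophilic end. The forecaster reasoned that the fluorines would drain much of the oxygen's donating power. It thought that the oxygen lone pair would still conjugate with the double bond. The alkene should then remain an electron-rich partner, with the largest coefficient of its highest occupied orbital on C8. C2 should be partly positive and should be the site for a nucleophilic end to approach. The forecaster expected that C6 would pair with C8 and that N9 would pair with C2. The trifluoromethoxy group was thought to be the larger substituent and to sit best beside the slender N9 end. The forecaster expected that the path with the trifluoromethoxy-bearing carbon at nitrogen would have the lower barrier.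

The level is ωB97M-V/def2-TZVP//B3LYP-D3(BJ)/def2-SVP in the gas phase, the energies are given in electronic energy and a barrier is counted from the separated molecules, unless something else is named. The blind forecast that the trifluoromethoxy-bearing carbon at nitrogen path would have the lower barrier does not hold: the barrier in electronic energy above the separated molecules at ωB97M-V/def2-TZVP//B3LYP-D3(BJ)/def2-SVP in the gas phase on the trifluoromethoxy-bearing carbon at nitrogen path, 9.6 kcal/mol, and that on the trifluoromethoxy-bearing carbon at carbon path, 10.3 kcal/mol, are about the same. In the calculation, the barrier in electronic energy above the separated molecules at ωB97M-V/def2-TZVP//B3LYP-D3(BJ)/def2-SVP in the gas phase of the trifluoromethoxy-bearing carbon at carbon path and that of the trifluoromethoxy-bearing carbon at nitrogen path lie 0.7 kcal/mol apart, which counts as about the same. The trifluoromethoxy-bearing carbon at nitrogen path and the trifluoromethoxy-bearing carbon at carbon path lie too close to name a winner.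

The transition states themselves come next, and for them bond orders are Wiberg bond orders in the IAO basis and charges are IAO charges, at B3LYP-D3(BJ)/def2-SVP. The transition state is early in both paths. The two paths are about the same in the mean share of their change in bond order that the two forming bonds have made, the charge on C6 and the charge on N9, all at the transition state. As to synchronicity, the synchronicity at the transition state of the trifluoromethoxy-bearing carbon at nitrogen path, 0.82, is smaller than that at the transition state of the trifluoromethoxy-bearing carbon at carbon path, 0.93. The two alkene carbons can also be compared at the transition state. The path with the trifluoromethoxy-bearing carbon at nitrogen shows -0.16 e on C8 at the transition state of the trifluoromethoxy-bearing carbon at nitrogen path and 0.03 e on C2. The path with the trifluoromethoxy-bearing carbon at carbon shows -0.14 e on C8 at the transition state of the trifluoromethoxy-bearing carbon at carbon path and 0.01 e on C2.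

Turning to the two ring products, the reaction energy in electronic energy between the separate, relaxed molecules of the two sides at ωB97M-V/def2-TZVP//B3LYP-D3(BJ)/def2-SVP in the gas phase on the trifluoromethoxy-bearing carbon at carbon path, -66.8 kcal/mol, is higher than that on the trifluoromethoxy-bearing carbon at nitrogen path, -72.4 kcal/mol. A last comparison concerns the method behind the optimised structures. The barrier in electronic energy above the separated molecules at B3LYP-D3(BJ)/def2-SVP in the gas phase on the trifluoromethoxy-bearing carbon at nitrogen path, 5.0 kcal/mol, is lower than that on the trifluoromethoxy-bearing carbon at carbon path, 6.6 kcal/mol.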